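`C[C:2](=[CH2:5])[C:4](F)=[CH2:3].Fc1cccc([CH:7]=[O:8])c1`

Note to self: work this one from the structures. The diene has a methyl group on C2 and a fluorine on C4, and its two ends are the methylene carbons C5 and C3. So C5 sits next to the methyl-bearing carbon and C3 next to the fluorine-bearing one. The other partner is an aldehyde: C7 carries a hydrogen and an aryl ring with one fluorine in the meta position, and O8 is the carbonyl oxygen.

The step as drawn: `C[C:2](=[CH2:5])[C:4](F)=[CH2:3].Fc1cccc([CH:7]=[O:8])c1>>C[C:2]1=[C:4](F)[CH2:3][O:8][C@@H:7](c2cccc(F)c2)[CH2:5]1`

The step drawn here, read from left to right, is a hetero-Diels-Alder reaction of a diene with a heterodienophile.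

Two bonds form, C5-C7 and C3-O8. C7-O8 drops to a single bond, C5-C2 and C4-C3 drop to single bonds, and C2-C4 rises to a double bond. The product is a six-membered ring holding O8, with the methyl group and the fluorine on the two carbons of its double bond.

The saddle point and the minima on both sides were optimised at B3LYP-D3(BJ)/def2-SVP, and each other level here is a single point on those geometries. At the saddle point the reacting atoms form a ring of six atoms, and the shape is exo. How high does that saddle point lie? What does each single point do to the number? And where does the product side end up relative to the reactants?

Unless something else is named, an energy here is an electronic energy at B3LYP-D3(BJ)/def2-SVP in the gas phase and a barrier is counted from the separated molecules.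

First single point: same functional, another basis set. With B3LYP-D3(BJ)/def2-SVP as the reference, B3LYP-D3(BJ)/6-31G(d)//B3LYP-D3(BJ)/def2-SVP moves the barrier, counted from the separated molecules, by no more than 0.8 kcal/mol, in electronic energy in the gas phase: the two values count as about the same.

Second single point: another functional, with the basis set of the first. With B3LYP-D3(BJ)/def2-SVP as the reference, M06-2X/6-31G(d)//B3LYP-D3(BJ)/def2-SVP gives a barrier, counted from the separated molecules, that is 2.4 kcal/mol higher, in electronic energy in the gas phase.

Third single point: that functional again, with another basis set. With B3LYP-D3(BJ)/def2-SVP as the reference, M06-2X/6-311+G(d,p)//B3LYP-D3(BJ)/def2-SVP gives a barrier, counted from the separated molecules, that is 4.2 kcal/mol higher, in electronic energy in the gas phase.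

Now the barriers themselves, in the same order. In the calculation the step has a barrier of 23.3 kcal/mol above the separated molecules, in electronic energy at B3LYP-D3(BJ)/def2-SVP in the gas phase. The first single point yields a barrier of 22.5 kcal/mol above the separated molecules, in electronic energy at B3LYP-D3(BJ)/6-31G(d)//B3LYP-D3(BJ)/def2-SVP in the gas phase. The second comes to a barrier of 25.7 kcal/mol above the separated molecules, in electronic energy at M06-2X/6-31G(d)//B3LYP-D3(BJ)/def2-SVP in the gas phase. The third puts the step at a barrier of 27.5 kcal/mol above the separated molecules, in electronic energy at M06-2X/6-311+G(d,p)//B3LYP-D3(BJ)/def2-SVP in the gas phase.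

Now the two ends of the path, again in that order. The calculation assigns the step a reaction energy of -22.6 kcal/mol between the separate, relaxed molecules of the two sides, in electronic energy at B3LYP-D3(BJ)/def2-SVP in the gas phase. The first single point yields a reaction energy of -22.1 kcal/mol between the separate, relaxed molecules of the two sides, in electronic energy at B3LYP-D3(BJ)/6-31G(d)//B3LYP-D3(BJ)/def2-SVP in the gas phase. The second comes to a reaction energy of -28.7 kcal/mol between the separate, relaxed molecules of the two sides, in electronic energy at M06-2X/6-31G(d)//B3LYP-D3(BJ)/def2-SVP in the gas phase. The third arrives at a reaction energy of -24.8 kcal/mol between the separate, relaxed molecules of the two sides, in electronic energy at M06-2X/6-311+G(d,p)//B3LYP-D3(BJ)/def2-SVP in the gas phase.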